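How far along its path does the saddle point of this ether rearrangement lie, and does the step go with its class?

Start with what sits on the reacting atoms in `C/[CH:10]=[CH:6]/[CH2:4][O:8][c:7]1cc[cH:2][cH:11][cH:1]1>>C[C@H:10]([CH:6]=[CH2:4])[C@@H:1]1[C:7](=[O:8])C=C[CH:2]=[CH:11]1`. C10 is the alkene carbon that carries a methyl group and one hydrogen. C6, its partner in the double bond, carries one hydrogen and is joined to the methylene carbon C4. C4 carries two hydrogens and is bonded to the ether oxygen O8. On the other side of O8 stands C7, a carbon of the phenyl ring. C1, next to C7 in that ring, carries one hydrogen. The ring bears no substituent besides O8. The double bond between C6 and C10 is drawn trans.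

As drawn, from left to right, this step is a Claisen-type [3,3]-sigmatropic rearrangement of an allyl vinyl or allyl aryl ether, sulfide or amine.

Now read across the arrow to the product `[CH2:4]=[CH:6][C@@H:10](C)[C@H:1]1[CH:11]=[CH:2]C=C[C:7]1=[O:8]`. C1-C10 forms, a new carbon-carbon bond, and O8-C4 breaks, so the side chain leaves the oxygen and ends up on the ring carbon C1. C7-O8 rises to a double bond, which makes O8 the oxygen of a ketone. C4-C6 rises to a double bond, and C4 becomes the methylene end of a vinyl group. C6-C10 drops to a single bond. Inside the ring, C1-C7 and C1-C11 drop to single bonds, and C11-C2 rises to a double bond. The carbon ring of the product still has six members, and it now holds two carbon-carbon double bonds and the ketone carbon, so the product is a cyclohexadienone. C1 keeps its hydrogen and now has four single bonds, to that hydrogen, C7, C11 and C10. C10 now joins four groups: the methyl group, a hydrogen, C1 and the vinyl group built from C6 and C4. Both C1 and C10 are drawn as stereocentres. At the saddle point C1, C7, O8, C4, C6 and C10 form a ring of six atoms in a boat shape, and C1-C11 and C11-C2 lie outside that ring.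

How far a bond has come means the share that it has made of its change in Wiberg bond order between the path's two ends; energies are electronic, at B3LYP-D3(BJ)/def2-SVP, in the gas phase, counted from the minimum at the reactant end of the path. The barrier comes to 36.4 kcal/mol, the reaction energy to +13.8 kcal/mol. The saddle point in numbers: C1-C10 2.29 Å (bond order 0.34) and O8-C4 2.33 Å (bond order 0.18). 59%: so far, on the mean, the two forming and breaking bonds have come at the saddle point; over 2,117 steps of the class, computed alike, the median is 44%, and the middle eight tenths run from 37% to 54%: this step lies over the upper end of that span. Cut in two at their median reaction energy, -16.3 kcal/mol, these steps part so: the more downhill half has its saddle points at a median of 41%, the other half at 46%: in this class the bonds have come less far at the saddle points of the more downhill steps; this step is of the less downhill half. Beside two other classes computed alike, from the most downhill on, each with its median reaction energy and the median of how far the bonds have come at its saddle points: 65 steps of the kind a loss of carbon dioxide from a dioxazolone to an isocyanate (the Lossen type): -46.0 kcal/mol, 45%; this step's own class, 2,117 steps: -16.3 kcal/mol, 44%; 71 steps of the kind a 1,3-dipolar cycloaddition of nitrous oxide to an alkene: +0.9 kcal/mol, 42%. On a next step of this step's class allow for 10 points to either side of the class's median: eight of ten or more of its steps lie within that; less far the more downhill that next step is. At the more reliable ωB97M-V/def2-TZVP the median reaction energy for the 1,3-dipolar cycloaddition of nitrous oxide to an alkene would be about -5 kcal/mol in place of +0.9 kcal/mol, so over half of the steps counted for it are downhill, not uphill.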